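`Cl/[CH:3]=[CH:9]/[CH:7]=[CH2:1].O=C1C=CC(=O)[CH:5]=[C:4]1F`

C1-C4 and C3-C5 are the two bonds to be made in `Cl/[CH:3]=[CH:9]/[CH:7]=[CH2:1].O=C1C=CC(=O)[CH:5]=[C:4]1F>>O=C1C=CC(=O)[C@@H:5]2[C@@H:3](Cl)[CH:9]=[CH:7][CH2:1][C@:4]12F`.

The step drawn here, read from left to right, is a Diels-Alder reaction.

What reacts on the left? The diene is a chain of four carbons, C3, C9, C7 and C1, with chlorine on C3 and double bonds C9-C3 and C1-C7. The dienophile is a benzoquinone with one fluorine: a six-membered ring with two carbonyl groups, in which C4-C5 is a double bond. C4 carries the fluorine, C5 a hydrogen, and each of the two is bonded to a carbonyl carbon.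

What stands on the right? The product is one bicyclic molecule. A new six-membered ring, C1, C4, C5, C3, C9 and C7, shares the edge C4-C5 with the ring of the dienophile.

Which bonds are gone? No bond breaks outright. C9-C3 drops to a single bond, C1-C7 drops to a single bond, and C4-C5 drops to a single bond, while C7-C9 rises to a double bond.

What sits at the reacting atoms in the product? C1 is a methylene group, C3 carries chlorine and one hydrogen, C5 one hydrogen, and C4 the fluorine. C3, C4 and C5 are drawn as stereocentres.

The geometries come from B3LYP-D3(BJ)/def2-SVP and stay the same at both levels; reaction energies are differences between the separate, relaxed molecules of the two sides; the comparison is of electronic energies in the gas phase. For this step the calculation gives a reaction energy of -40.4 kcal/mol at M06-2X/def2-TZVP and of -43.8 kcal/mol at ωB97M-V/def2-TZVP; the shift is -3.4 kcal/mol. Among the 4,069 steps counted for this class, shifts run from -4.1 kcal/mol to -1.8 kcal/mol in eight cases of ten, with a median of -2.7 kcal/mol; this step, one of those counted, lies inside that span. For a further step in this class, the reaction energy at ωB97M-V/def2-TZVP is estimated as the one at M06-2X/def2-TZVP less 2.7 kcal/mol, allowing 1.4 kcal/mol (how far the span above reaches from its median); it is the shift's spread that the margin measures: how near either level comes to the true value is another matter. This step by the rule: -40.4 kcal/mol less 2.7 kcal/mol comes to -43.1 kcal/mol, against -43.8 kcal/mol at ωB97M-V/def2-TZVP; the difference, 0.7 kcal/mol, is inside the margin.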